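A: Here is our molecule: `C=CS(=O)(=O)[N:2]1[CH2:1][CH2:5][CH:4]([NH:7]C(=O)Nc2ccc(Cl)c(C(F)(F)F)c2)[CH2:6][CH2:3]1`

B: Start at the vinyl end. The vinyl group sits on a sulfonyl sulfur, and that sulfur is bonded to N2, which belongs to a saturated ring running N2-C1-C5-C4-C6-C3 and back to N2. From C4 a side arm leaves the ring through N7, the urea nitrogen, and reaches a benzene ring carrying chlorine and a trifluoromethyl group at the far end of the drawing. The moving part stays at home, though: it is the ring chain C3-C6-C4-C5-C1-N2.

A: What kind of step is this?

B: No bond forms or breaks: this is a piperidine ring leaving its chair.

A: Who gave us the values?

B: OrbMol v2, a neural network potential, gave the numbers.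

A: Before we read them, what did the forecast make of the drawing alone?

B: The forecaster reasoned that the ring has to pass through a half-chair-like region with partly eclipsed bonds, so torsional strain ought to set the barrier, and it took a plain saturated carbon ring as its reference. It judged that the sulfonyl group pulls electrons from N2 and flattens it, leaving soft torsions there and a lower barrier. It saw the start as the poorer chair, with gauche contacts across the ring that ease as C4 moves and the urea arm swings to a roomier pseudo-equatorial or bowsprit-like place, lowering both values. It also pictured the boat-like shape bringing C4 and N2 toward each other in the gas phase, letting the hydrogen on N7 reach a sulfonyl oxygen in a weak internal hydrogen bond. That contact, it thought, would help the twist-boat noticeably and the top less, as it has not yet formed there. It settled on a barrier somewhat under the carbon ring's value and a twist-boat well under the carbon ring's.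

A: Now the calculation. Where does the ring begin?

B: N7 on C4 is axial in the starting chair.

A: And where does it go?

B: From the chair the ring goes over to a twist-boat.

A: What does that cost?

B: All is gas phase and electronic energy, with the first minimum as the zero. The calculation gives a 7.1 kcal/mol barrier. Only one starting conformer was followed. The step ends 3.8 kcal/mol above its start, and that leaves a barrier of 3.3 kcal/mol for the way back.

A: What happens at N2?

B: The total of the bond angles around N2 goes from about 350° in the chair to 359° at the top and to about 360° in the twist-boat.

A: And the ring as a whole?

B: The ring's puckering amplitude goes from 0.56 Å in the chair to 0.59 Å at the top and to 0.75 Å in the twist-boat.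

A: Which level do these values stand for?

B: The potential imitates ωB97M-V/def2-TZVPD.

A: How did the forecast fare?

B: The guess for the barrier, 9.0 kcal/mol, lay 1.9 kcal/mol too high. On end minus start the forecaster said 3.0 kcal/mol, which is 0.8 kcal/mol too low.

A: Where does the path end?

B: The step stops short of the other chair, which was not computed.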